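On seeing `COc1ccc(C[C@@H]2C(=O)C(=O)[C@H]2[N@@H+:4](CCC(C)(C)C)[C@:7](Oc2ccccc2)(OC(C)(C)C)[O-:11])cc1.c1c[nH:10][c:8](cc1)=[O:5]>>c1(ccc(cc1)OC)C[C@@H]1C(=O)C(=O)[C@H]1[N:4]([C@@:7](Oc1ccccc1)([OH:11])OC(C)(C)C)CCC(C)(C)C.[OH:5][c:8]1[n:10]cccc1`, the forecaster thought that the charge-separated substrate would be very poorly stabilized in the gas phase. The step is a proton relay through 2-pyridone that turns a zwitterionic tetrahedral adduct into the neutral one. As drawn, N4 of the substrate carries H4 and a formal positive charge and is attached to a four-membered ring with two carbonyl groups. N4 is also bonded to C7, which bears a phenoxy group, a tert-butoxy group and O11 with a formal negative charge. The pyridone holds H10 on N10, and its carbonyl oxygen O5 stands on C8. Two bonds form, O11-H10 and H4-O5, and two break, N4-H4 and N10-H10. In the products O11 carries the former H10, N4 is a neutral nitrogen bonded to C7, and O5 carries the former H4 on a ring whose N10 bears no hydrogen.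

The forecaster pictured the pyridone as a bifunctional shuttle. O11 should be strongly basic, and the two oxygen groups on C7 should temper it only slightly. N4 should be a fairly acidic ammonium centre, and the electron-poor dione ring should make it more acidic. The two partners should lie tightly associated, with H10 strongly drawn toward O11. The forecaster expected a concerted but highly asynchronous transfer. H10 should move to O11 first and almost without cost. O5 would then be very basic and would pull H4 off N4. The forecaster reasoned that the motion would be mainly light-atom shifting within a preorganized ring. Heavy atoms should reorganize very little. The main cost should be the loss of the amide-type stabilization of the pyridone. The forecaster reasoned that the neutral adduct would be so favoured that the transition state would be early with respect to H4. The N4-H4 bond should be only moderately stretched, and the forming H4-O5 distance should remain long.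

The origin of coordinates and energies is OrbMol v2, a neural network potential. The measure is gas-phase electronic energy, from the minimum on the reactant side; at the start of the path the molecules lie together as one complex. The energies come first, and the step has a 0.6 kcal/mol reaction energy from start to end of the path, with the products together as one complex. At this level, and from complex to complex, the side with the neutral adduct is less favoured than the forecaster expected. For the climb to the saddle point, the calculation yields a barrier that comes to 8.6 kcal/mol. The blind forecast of 3.0 kcal/mol for the barrier turned out 5.6 kcal/mol too low. One arrangement and conformer of the partners was followed, and a lower one is not ruled out.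

The geometry of the saddle point is the next question, beginning with the proton H10. The computed structures have N10-H10 at 1.03 Å at the reactant end and N10-H10 measuring 1.40 Å at the saddle. On the receiving side stand O11-H10 measuring 1.13 Å at the transition state and O11-H10 measuring 0.99 Å at the path's product end. The Wiberg bond orders were computed with GFN2-xTB. For the two bonds to H10, the saddle point has N10-H10 with a bond order of 0.32 in the transition structure and O11-H10 with a bond order of 0.54. Among the bonds between heavy atoms, the same structure has C7-O11 with a bond order of 1.13, N4-C7 with a bond order of 0.80 and O5-C8 with a bond order of 1.39.

The proton H4 remains. Its two bonds appear at the transition state as N4-H4 with a bond order of 0.70 and H4-O5 with a bond order of 0.19. The nitrogen side has N4-H4 measuring 1.03 Å at the reactant end and N4-H4 measuring 1.10 Å at the transition state. The forecast of 1.18 Å for N4-H4 proved 0.08 Å too long. The oxygen side has H4-O5 measuring 0.99 Å at the product end of the path and H4-O5 measuring 1.50 Å at the saddle point. The forecast of 1.36 Å for H4-O5 came out 0.14 Å too short. The potential approximates ωB97M-V/def2-TZVPD. A shift fitted to DFT on related steps lowered the energy of the saddle point by three tenths of a kcal/mol. Zero-point energy is missing from the electronic energies, and a hydrogen moves in this step.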